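The methoxycarbonyl member: `C/[N:2]=[N+:3](\C)[N-:7]C(=O)C(F)(F)F.COC(=O)[CH:1]=[CH2:4]>>COC(=O)[C@H:1]1[N:2](C)[N:3](C)[N:7](C(=O)C(F)(F)F)[CH2:4]1`. The methyl member: `C/[N:2]=[N+:3](\C)[N-:7]C(=O)C(F)(F)F.C[CH:1]=[CH2:4]>>C[N:2]1[N:3](C)[N:7](C(=O)C(F)(F)F)[CH2:4][C@@H:1]1C`. The pair shown is made of two reactions of a single class: each time, from left to right as drawn, a 1,3-dipolar cycloaddition of an azimine to an alkene.

Both members share the azimine on the left-hand side: a chain of three nitrogen atoms, N2, N3 and N7, with a methyl group on N2, another methyl group on N3 and a trifluoroacetyl group on N7. N2-N3 is drawn as a double bond, N3 carries a formal positive charge and N7 a formal negative charge. The other molecule on the left-hand side is an alkene with the double bond C1-C4, in which C4 is a methylene end. The right-hand side of each reaction is one neutral molecule, built around a five-membered ring of the atoms C1, N2, N3, N7 and C4. Two bonds stand on the right-hand side that the left-hand side lacks: N2-C1 forms and N7-C4 forms. N2-N3 drops to a single bond, C1-C4 drops to a single bond, and the formal charges on N3 and N7 are gone. The one changed group stands on C1: the methoxycarbonyl member has a methoxycarbonyl group there, the methyl member a methyl group. On the left-hand side this group sits on an atom whose bonds change, the alkene carbon C1. On the right-hand side it again sits on such an atom: C1 is now the ring carbon bonded to N2 and C4.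

Lower means more negative or less positive, and a lower member is named only where the two differ by more than 1.0 kcal/mol; a reaction energy is, for both members, the difference between the separate, relaxed molecules of the two sides, left-hand side subtracted from right-hand side; gas phase and electronic energy are common to the four reaction energies; at neither level is a structure relaxed again: reactants and products stand as optimised at B3LYP-D3(BJ)/def2-SVP. The methoxycarbonyl member's reaction energy at B3LYP-D3(BJ)/def2-SVP amounts to -43.7 kcal/mol, the methyl member's to -44.8 kcal/mol; the two differ by 1.1 kcal/mol, with the methyl member the lower. At B3LYP-D3(BJ)/def2-TZVP, -32.2 kcal/mol is computed as the reaction energy of the methoxycarbonyl member, -34.9 kcal/mol as that of the methyl member; the difference comes to 2.7 kcal/mol, and the lower value belongs to the methyl member. The difference, the methyl member's reaction energy less the methoxycarbonyl member's, is what a formal exchange would cost or give: the methyl member's reaction forwards together with the methoxycarbonyl member's backwards. Between B3LYP-D3(BJ)/def2-SVP and B3LYP-D3(BJ)/def2-TZVP the shifts in reaction energy are +11.5 kcal/mol for the methoxycarbonyl member, +9.9 kcal/mol for the methyl member; that takes the difference from -1.1 kcal/mol to -2.7 kcal/mol: a change of 1.6 kcal/mol. The count for this class covers 300 pairs built from 222 reactions: 0.6 kcal/mol is the median size of a difference's change, 10.1 kcal/mol that of a reaction energy's shift; in eight pairs out of ten the change is 1.4 kcal/mol or less; a lower member is named at B3LYP-D3(BJ)/def2-SVP in 235 pairs; at B3LYP-D3(BJ)/def2-TZVP that member stays lower in 212, gives way in 1, and the call is too close in 22; this pair is one of the pairs counted for the class. For a pair of the class that was not counted, take the difference as it stands at B3LYP-D3(BJ)/def2-SVP and use that value at B3LYP-D3(BJ)/def2-TZVP: eight pairs out of ten stay within 1.4 kcal/mol; of the 235 ranked pairs the ranking survives in 212; single reaction energies are shifted at least twice as much, 10.1 kcal/mol against 0.6 kcal/mol in the median; what is measured is the change of level, not the error of either level. Held against that rule, this pair's difference changes by 1.6 kcal/mol, outside the rule's 1.4 kcal/mol; and the methyl member keeps the lower reaction energy from B3LYP-D3(BJ)/def2-SVP to B3LYP-D3(BJ)/def2-TZVP.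

How often such an estimate holds was counted on some computed cases of the class; for further cases it may hold less often.

With the geometries unchanged, a better level, ωB97M-V/def2-TZVP, gives reaction energies of -44.2 kcal/mol for the methoxycarbonyl member and -45.6 kcal/mol for the methyl member.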